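We begin with the drawing, and the forecaster thought first about the kind of step it would be. On the board we write `Cl[c:3]1o[cH:6][cH:8][cH:7]1.Clc1ccccc1[CH:9]=[O:5]>>Clc1ccccc1[C@H:9]1[C@:3]2(Cl)O[C@@H:6]([CH:8]=[CH:7]2)[O:5]1`. As drawn, from left to right, this step is a hetero-Diels-Alder reaction of a diene with a heterodienophile. Partner A is `Cl[c:3]1[cH:7][cH:8][cH:6]o1`, which bears C3, C6, C7 and C8, and partner B is `[O:5]=[CH:9]c1ccccc1Cl`, which bears O5 and C9.

Let us read the structures slowly before anything else. Partner A is a five-membered ring with one oxygen. C3 carries the chlorine and sits next to that oxygen, and C6 is the other carbon next to it. C7 and C8 complete the ring, with C7 joined to C3 and C8 joined to C6. Partner B is an aldehyde, with C9 doubly bonded to O5 and attached to a benzene ring that has its chlorine on the neighbouring ring carbon. Two bonds form: C3-C9 and C6-O5. In the product, the old ring oxygen bridges C3 and C6, C7-C8 rises to a double bond, C3-C7 and C8-C6 drop to single bonds, and C9-O5 drops to a single bond.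

Now we follow somebody who had only these structures. The forecaster reasoned that the furan ring would have to surrender its special stability. It thought the carbonyl group would be a weak partner with no acid present to activate it. The forecaster argued that joining two molecules into one would cost entropy as well. The step should be a demanding one, the forecaster concluded.

The lengths came next in that reasoning. The forecaster reasoned that the polarised carbonyl group would make C9 the natural partner for C3. It expected C3-C9 to be the shorter contact at the transition state. The forecaster reasoned that the oxygen would be reluctant to bond until charge had built on the ring, and that C6-O5 would stay long. The chlorine on C3 was thought to strengthen this asymmetry. The forecaster judged that overall bond formation would be neither very early nor very advanced, and that the transition state would be central.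

We open the calculation at the saddle point. The optimised structure has a single imaginary frequency of 574i cm-1, and the reacting atoms form a ring of six atoms on this endo path. The path runs in one stage. How long is the new carbon-carbon contact? The structure has C3-C9 at 1.97 Å at the transition state, and the forecast of 2.05 Å for C3-C9 proved 0.08 Å too long, which counts as a hit. The path carries this bond on to C3-C9 at 1.59 Å at the product end of the path. And the contact from carbon to the aldehyde oxygen? Here we have C6-O5 at 1.89 Å at the transition state. The forecast of 2.50 Å for C6-O5 proved 0.61 Å too long. The guess that C3-C9 would be the shorter contact did not hold. Next comes C6-O5 at 1.45 Å at the product end of the path. We can also look at the motion through the saddle point: of the stretching of the two forming bonds in the imaginary mode, C3-C9 makes up 59%, and of the stretching of the two forming bonds in the imaginary mode, C6-O5 makes up 41%.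

How far have these bonds come? We need one convention for that: by bond order is meant the Wiberg bond order in the IAO basis, by charge the IAO charge, at B3LYP-D3(BJ)/def2-SVP. The two new bonds stand at a C3-C9 bond order of 0.52 at the transition state and a C6-O5 bond order of 0.44. The old framework of the ring moves as well, with a C7-C8 bond order of 1.62, a C3-C7 bond order of 1.18 and a C8-C6 bond order of 1.20. The aldehyde group shows a C9-O5 bond order of 1.32. C3-C9 has covered 57% of the way to its product bond order, and C6-O5 has covered 49% of the way to its product bond order. The two forming bonds have made 53% of their change in bond order on average, with a synchronicity of 0.92 at the transition state. The blind forecast that the transition state would be central holds: this is a central transition state.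

Now the climb itself. Energies are given in free energy (low modes after Grimme, 1 atm) at ωB97M-V/def2-TZVP//B3LYP-D3(BJ)/def2-SVP in the gas phase and a barrier is counted from the separated molecules, unless something else is named. The 31.0 kcal/mol of electronic energy to distort partner A, the 16.6 kcal/mol of electronic energy to distort partner B and the electronic interaction energy of -25.0 kcal/mol between them add up to the barrier of 22.6 kcal/mol in electronic energy above the separated molecules at B3LYP-D3(BJ)/def2-SVP in the gas phase. Which pairing of frontier orbitals has the narrow gap? The gap from the HOMO of partner B to the LUMO of partner A at B3LYP-D3(BJ)/def2-SVP, 7.1 eV, is larger than the gap from the HOMO of partner A to the LUMO of partner B at B3LYP-D3(BJ)/def2-SVP, 4.2 eV. What does a surrounding medium do to the electronic barrier? At B3LYP-D3(BJ)/def2-SVP, in electronic energy, the SMD (solvation model based on density) continuum model of acetonitrile in place of the gas phase moves the barrier, counted from the separated molecules, by 0.2 kcal/mol: the two values count as about the same. The step as a whole comes to an 18.9 kcal/mol reaction energy between the separate, relaxed molecules of the two sides, in free energy (low modes after Grimme, 1 atm) at ωB97M-V/def2-TZVP//B3LYP-D3(BJ)/def2-SVP in the gas phase. We come last to the barrier in free energy. One set of structures, the saddle point and the minima on both sides as optimised at B3LYP-D3(BJ)/def2-SVP, gives a barrier in free energy (low modes after Grimme, 1 atm) above the separated molecules in the gas phase of 38.2 kcal/mol at B3LYP-D3(BJ)/def2-SVP, 37.3 kcal/mol at B3LYP-D3(BJ)/6-31G(d), 34.5 kcal/mol at PBE0-D3(BJ)/def2-SVP, 37.3 kcal/mol at PBE0-D3(BJ)/def2-TZVP and 39.3 kcal/mol at ωB97M-V/def2-TZVP. The blind forecast of 33.0 kcal/mol for the barrier in free energy (low modes after Grimme, 1 atm) above the separated molecules at ωB97M-V/def2-TZVP//B3LYP-D3(BJ)/def2-SVP in the gas phase proved 6.3 kcal/mol too low.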